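`O=[C:3]=[CH:2]F.CC(C)(C)C[CH:1]=[O:8]>>CC(C)(C)C[C@H:1]1[C@H:2](F)[C:3](=O)[O:8]1`

`C[CH:2]=[C:3]=O.CC(C)(C)C[CH:1]=[O:8]>>CC(C)(C)C[C@H:1]1[C@H:2](C)[C:3](=O)[O:8]1`

As drawn, from left to right, either reaction is a [2+2] cycloaddition of a ketene with a carbonyl compound to a beta-lactone.

The single change between the two drawings is the group on C2: a fluorine atom in the fluoro member, a methyl group in the methyl member. Everything else on the page is the same. In each ketene, C2 is double-bonded to C3, C3 is double-bonded to an oxygen, and C2 also carries one hydrogen. The partner in both members is the same aldehyde: a tert-butyl group on a methylene group, and that methylene on the carbonyl carbon C1, which is double-bonded to O8. Two bonds form in each reaction. C2-C1 forms, joining the substituted ketene carbon to the aldehyde carbon, and C3-O8 forms, joining the central ketene carbon to the aldehyde oxygen. C2-C3 drops to a single bond, and C1-O8 drops to a single bond. The changed group sits directly on C2, an atom that gains a bond, and next to C3, which gains one too. Each product is a beta-lactone, a four-membered ring with one oxygen in it. The ring runs through C1, C2, C3 and O8. C3 keeps its outer oxygen as a carbonyl, and C1 keeps its hydrogen and its side chain.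

Every barrier below is computed at B3LYP-D3(BJ)/def2-SVP in the gas phase; a barrier means, for both members, the height above the separated molecules; the geometries come from B3LYP-D3(BJ)/def2-SVP for both kinds of energy, the harmonic frequencies from the same level; two barriers that lie 1.0 kcal/mol or less apart count as too close to call; 298.15 K and 1 atm, ideal gas, are the conditions of the free energies; from two separated molecules a barrier in free energy also counts the free motion that is lost when the two move as one at the saddle point, which the electronic energy leaves out. The fluoro member's barrier stands at 6.3 kcal/mol and the methyl member's at 17.3 kcal/mol in electronic energy; the gap is 11.0 kcal/mol, and the lower barrier is the fluoro member's. For the fluoro member the barrier in free energy is 20.3 kcal/mol, for the methyl member it is 31.5 kcal/mol, a gap of 11.2 kcal/mol with the fluoro member as the lower. Going from electronic energy to free energy, the barrier of the fluoro member moves by +14.0 kcal/mol, that of the methyl member by +14.2 kcal/mol; the gap, the methyl member's barrier less the fluoro member's, goes from +11.0 kcal/mol to +11.2 kcal/mol: a move of 0.2 kcal/mol. Taking the counted pairs of the class together, 461 pairs of 357 reactions, a gap moves by 0.3 kcal/mol in the median where a barrier moves by 14.1 kcal/mol (sizes alone), and by 0.8 kcal/mol or less in eight pairs of ten; where the gap is called in electronic energy, in 338 pairs, the order holds in free energy in 325, turns in none and is too close to call in 13; this pair is among those counted. Where a further pair of the class comes in, the gap in free energy is estimated as the gap in electronic energy, plus or minus 0.8 kcal/mol in eight cases of ten; a single barrier is another matter: its median move, 14.1 kcal/mol, is at least twice the gap's, 0.3 kcal/mol; the 0.8 kcal/mol comes from the spread of the gaps' moves and says nothing of the error of the harmonic treatment. This pair's gap moves by 0.2 kcal/mol, within the allowance of 0.8 kcal/mol; the fluoro member has the lower barrier in electronic energy and in free energy alike: the order holds.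

How often such an estimate holds was counted on some computed cases of the class; for further cases it may hold less often.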